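Let us stand at the reactant end, where every bond is still as drawn. On the left of the board we have `COC(=O)[N-:7][N+:5](C)=[CH2:4]`, on the right `CO[CH:9]=[CH2:8]`. In the first molecule the methylene carbon C4 is double-bonded to the positively charged N5, which carries a methyl group, and N5 is joined to the negatively charged N7, which carries the methyl carbamate carbonyl. In the second molecule the methylene carbon C8 is double-bonded to C9, and C9 bears the methoxy group.

The product is `COC(=O)[N:7]1[N:5](C)[CH2:4][CH2:8][C@H:9]1OC`. We read off it what has to happen. C4-C8 forms, N7-C9 forms, and so a five-membered ring closes out of C4, N5, N7, C9 and C8. C4-N5 drops to a single bond, C8-C9 drops to a single bond, and both formal charges are gone. The calculated transition state has the exo shape.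

That leaves us with questions. Where on the path does the transition state lie? How high is it? And do the two new bonds grow side by side, or one after the other?

Two conventions go up in the corner of the board. For the bonds, the bond orders are of Wiberg's kind, in the IAO basis. For the energies, the level is B3LYP-D3(BJ)/def2-SVP in the gas phase and the energies are given in electronic energy, unless something else is named; a barrier is counted from the complex of the two partners.

Now we walk along the path and stop where the energy is at its top, watching the two gaps, carbon to carbon and nitrogen to carbon. In the calculation, 25% into the stretch of the path in which the bonds change, the electronic energy at B3LYP-D3(BJ)/def2-SVP in the gas phase stands at 3.0 kcal/mol above the complex of the two partners; C4-C8 is 2.24 Å long (bond order 0.33), N7-C9 is 2.50 Å long (0.15). This stop is the saddle point itself: the transition state lies at 25% of the stretch of the path in which the bonds change. By that measure, judged by how far the bond changes have come, the transition state is early.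

How high is the climb, then? For the geometry's own level we write down a barrier of 3.0 kcal/mol in electronic energy above the complex of the two partners at B3LYP-D3(BJ)/def2-SVP in the gas phase. Beside it, from single points on the same geometries, comes a barrier of 6.5 kcal/mol in electronic energy above the complex of the two partners at ωB97M-V/def2-TZVP//B3LYP-D3(BJ)/def2-SVP in the gas phase.

We go on toward the product. What we want to look at next is the nitrogen end of the ring, and how it stands next to the carbon end. Further on, the computed path has this: 75% into the stretch of the path in which the bonds change, the electronic energy at B3LYP-D3(BJ)/def2-SVP in the gas phase stands at 19.4 kcal/mol below the complex of the two partners; C4-C8 is 1.57 Å long (bond order 0.94), N7-C9 is 1.96 Å long (0.60).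

The last question on the board is the one about sequence, and we can also ask whether the path shows any pause on the way. As to the pause, the path has a single stage. As to the sequence, along the path N7-C9 lags behind C4-C8.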